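`Br[C:4]([CH:8]=[CH2:5])=[CH2:1].C1CC1[CH:2]=[O:7]`

Two bonds have to be made, and none is broken outright. C5-C2 forms between the terminal methylene carbon of the vinyl group and the aldehyde carbon. C1-O7 forms between the other methylene end and the aldehyde oxygen. Within the diene `Br[C:4]([CH:8]=[CH2:5])=[CH2:1]`, C5-C8 drops to a single bond and C4-C1 drops to a single bond, while C8-C4 rises to a double bond. In the aldehyde `C1CC1[CH:2]=[O:7]`, C2-O7 drops to a single bond. Bromine stays on C4 and the cyclopropyl group stays on C2, which becomes a stereocentre in `Br[C:4]1=[CH:8][CH2:5][C@@H:2](C2CC2)[O:7][CH2:1]1`. The product holds a ring of one oxygen and five carbons, with its one double bond at the bromine-bearing carbon. At the saddle point the reacting atoms form a ring of six atoms, and its shape is exo.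

How high is the barrier of this step, and how does its value depend on the level that is named with it? A convention comes before any energy: the level is B3LYP-D3(BJ)/def2-SVP in the gas phase and the energies are given in electronic energy, unless something else is named; a barrier is counted from the separated molecules. The saddle point and the minima on both sides were optimised at this level; every other level is a single point on those geometries.

The shifts are taken from the geometry's own level. What does the same level without its D3(BJ) term do? In the calculation, going from B3LYP-D3(BJ)/def2-SVP to B3LYP/def2-SVP//B3LYP-D3(BJ)/def2-SVP, in electronic energy in the gas phase, raises the barrier, counted from the separated molecules, by 6.7 kcal/mol. Next comes the other basis set with the first method kept: going from B3LYP-D3(BJ)/def2-SVP to B3LYP-D3(BJ)/6-31G(d)//B3LYP-D3(BJ)/def2-SVP, in electronic energy in the gas phase, lowers the barrier, counted from the separated molecules, by 1.1 kcal/mol. For the remaining level, going from B3LYP-D3(BJ)/def2-SVP to PBE0-D3(BJ)/def2-SVP//B3LYP-D3(BJ)/def2-SVP, in electronic energy in the gas phase, lowers the barrier, counted from the separated molecules, by 2.0 kcal/mol.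

Now the barriers themselves, in the same order: on the geometries optimised at B3LYP-D3(BJ)/def2-SVP, the saddle point's and those of the minima on both sides, the barrier in electronic energy above the separated molecules in the gas phase comes to 26.0 kcal/mol at B3LYP-D3(BJ)/def2-SVP, 32.8 kcal/mol at B3LYP/def2-SVP, 24.9 kcal/mol at B3LYP-D3(BJ)/6-31G(d) and 24.1 kcal/mol at PBE0-D3(BJ)/def2-SVP.

What does the step give back between the two sides? The geometry's own level yields a reaction energy of -24.2 kcal/mol in electronic energy between the separate, relaxed molecules of the two sides at B3LYP-D3(BJ)/def2-SVP in the gas phase. The single points then give a reaction energy of -18.8 kcal/mol in electronic energy between the separate, relaxed molecules of the two sides at B3LYP/def2-SVP//B3LYP-D3(BJ)/def2-SVP in the gas phase. With the other basis set the computed value is a reaction energy of -24.2 kcal/mol in electronic energy between the separate, relaxed molecules of the two sides at B3LYP-D3(BJ)/6-31G(d)//B3LYP-D3(BJ)/def2-SVP in the gas phase. The remaining level has a reaction energy of -33.0 kcal/mol in electronic energy between the separate, relaxed molecules of the two sides at PBE0-D3(BJ)/def2-SVP//B3LYP-D3(BJ)/def2-SVP in the gas phase.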